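`CCOc1ccc[c:6]([N:7]=[N+:3]=[N-:9])[n:4]1>>CCOc1ccc[c:6]2[n:7][n:3][n:9][n:4]12`

`c1cc(-c2ccoc2)[n:4][c:6]([N:7]=[N+:3]=[N-:9])c1>>c1cc(-c2ccoc2)[n:4]2[n:9][n:3][n:7][c:6]2c1`

The pair shown is made of two reactions of a single class: each time, from left to right as drawn, an azide-tetrazole ring closure.

The single change between the two structures is one group: an ethoxy group in the ethoxy member, bound through its oxygen, and a 3-furyl group in the 3-furyl member, bound through a carbon of the furan ring. On the left-hand side of each reaction stands a pyridine ring with an azide chain on C6, the ring carbon bonded to the ring nitrogen N4. The chain is N7, N3, N9, with N7 on C6 and N9 as its free end. On the right-hand side stands a tetrazole: a five-membered ring fused to a six-membered ring. In both reactions the right-hand side has one bond that the left-hand side lacks, N4-N9, which closes the ring C6, N7, N3, N9, N4. No bond is gone. Drawn on the left, C6-N7 is a single bond and N3-N9 a double bond; on the right, both are bonds of the new ring. The varied group stands on the other ring carbon bonded to N4. It is therefore next to N4 on both sides of each reaction: beside the pyridine nitrogen on the left, and beside the fusion nitrogen that carries the bond to N9 on the right.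

For both members the reaction energy is taken between the reactant and the product, each at its lowest located minimum, right-hand side less left-hand side; lower means more negative or less positive, and a lower member is named only where the two differ by more than 1.0 kcal/mol; the structures of reactants and products were optimised once, at B3LYP-D3(BJ)/def2-SVP, and both levels use them; the reaction energies compared are electronic ones, for the gas phase. The ethoxy member has a reaction energy of 9.4 kcal/mol at B3LYP/def2-SVP, the 3-furyl member one of 1.4 kcal/mol; the difference comes to 8.0 kcal/mol, and the lower value belongs to the 3-furyl member. At B3LYP-D3(BJ)/def2-SVP the ethoxy member shows a reaction energy of 9.2 kcal/mol, the 3-furyl member one of 0.0 kcal/mol: a difference of 9.2 kcal/mol, and the 3-furyl member lies lower. The difference, the 3-furyl member's reaction energy less the ethoxy member's, is what a formal exchange would cost or give: the 3-furyl member's reaction forwards together with the ethoxy member's backwards. Between B3LYP/def2-SVP and B3LYP-D3(BJ)/def2-SVP the shifts in reaction energy are -0.2 kcal/mol for the ethoxy member, -1.4 kcal/mol for the 3-furyl member; the difference reads -8.0 kcal/mol at B3LYP/def2-SVP and -9.2 kcal/mol at B3LYP-D3(BJ)/def2-SVP and so changes by 1.2 kcal/mol. Within the class (447 counted pairs from 391 reactions), signs aside, the median is 0.7 kcal/mol for a reaction energy's shift and 0.1 kcal/mol for a difference's change, and 0.1 kcal/mol bounds the change in eight pairs out of ten; 166 pairs can be ranked at B3LYP/def2-SVP, and at B3LYP-D3(BJ)/def2-SVP the ranking is unchanged in 159, reversed in none and lost, as too close, in 7; this pair was itself counted for the class. Looking ahead to the next pair of this class, the difference at B3LYP/def2-SVP serves as the estimate at B3LYP-D3(BJ)/def2-SVP, to within 0.1 kcal/mol eight times out of ten; in 159 of the 166 ranked pairs the lower member stays the same; one reaction energy alone shifts by 0.7 kcal/mol in the median, at least double the 0.1 kcal/mol of a difference; the accuracy of either level is not what these counts test. In this pair the difference changes by 1.2 kcal/mol, outside the rule's 0.1 kcal/mol; the ranking is the same both times: the 3-furyl member lies lower at B3LYP/def2-SVP and at B3LYP-D3(BJ)/def2-SVP.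

How often such an estimate holds was counted on some computed cases of the class; for further cases it may hold less often.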